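If I keep the optimised structures of one step and change only the level of theory, what barrier does each level give?

Take the bonds that have to be made and broken in `C[S:8][O:1][CH2:4][C:5]#[C:2]c1cc(F)cc(F)c1>>C[S@@:8](=[O:1])[C:2](c1cc(F)cc(F)c1)=[C:5]=[CH2:4]`: C2-S8 is the new bond, and C4-O1 breaks. Now read the two sides of the drawing atom by atom. In the reactant, S8 carries a methyl group and O1, O1 is joined to the methylene carbon C4, and C5 and C2 share a triple bond, with the difluorophenyl ring on C2. In the product, C2 holds S8 and that ring, O1-S8 rises to a double bond, and C5-C4 rises to a double bond. C2-C5 is drawn as a double bond on the right.

As drawn, from left to right, this step is a [2,3]-sigmatropic rearrangement of a propargylic sulfenate to an allenyl sulfoxide.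

At the saddle point, the reacting atoms S8, O1, C4, C5 and C2 form a ring of five atoms. That saddle point and the minima on both sides were optimised at B3LYP-D3(BJ)/def2-SVP, and each other level here is a single point on those geometries. Two questions are open. How high does each level place the saddle point above the reactant? And what reaction energy does each level give?

The setting, unless another is named: electronic energy, B3LYP-D3(BJ)/def2-SVP, the gas phase, with a barrier measured from the reactant at its lowest located minimum. The climb to the saddle point comes out as a barrier of 21.2 kcal/mol above the reactant at its lowest located minimum, in electronic energy at B3LYP-D3(BJ)/def2-SVP in the gas phase. The step as a whole carries a 6.0 kcal/mol reaction energy between the reactant and the product, each at its lowest located minimum, in electronic energy at B3LYP-D3(BJ)/def2-SVP in the gas phase.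

The first single point uses B3LYP/6-31G(d). The calculation there finds a barrier of 23.2 kcal/mol above the reactant at its lowest located minimum, in electronic energy at B3LYP/6-31G(d)//B3LYP-D3(BJ)/def2-SVP in the gas phase. Beside it stands a 6.8 kcal/mol reaction energy between the reactant and the product, each at its lowest located minimum, in electronic energy at B3LYP/6-31G(d)//B3LYP-D3(BJ)/def2-SVP in the gas phase. In electronic energy in the gas phase, the change from B3LYP-D3(BJ)/def2-SVP to B3LYP/6-31G(d)//B3LYP-D3(BJ)/def2-SVP raises the barrier, counted from the reactant at its lowest located minimum, by 2.0 kcal/mol.

Then comes B3LYP-D3(BJ)/def2-TZVP, with the functional of the optimisation and another basis set. Its single point yields a barrier of 15.9 kcal/mol above the reactant at its lowest located minimum, in electronic energy at B3LYP-D3(BJ)/def2-TZVP//B3LYP-D3(BJ)/def2-SVP in the gas phase. For the two ends of the step, we have a -5.7 kcal/mol reaction energy between the reactant and the product, each at its lowest located minimum, in electronic energy at B3LYP-D3(BJ)/def2-TZVP//B3LYP-D3(BJ)/def2-SVP in the gas phase. In electronic energy in the gas phase, the change from B3LYP-D3(BJ)/def2-SVP to B3LYP-D3(BJ)/def2-TZVP//B3LYP-D3(BJ)/def2-SVP lowers the barrier, counted from the reactant at its lowest located minimum, by 5.3 kcal/mol.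

The remaining single point keeps that basis set and takes another functional, and here the saddle point has a barrier of 21.6 kcal/mol above the reactant at its lowest located minimum, in electronic energy at ωB97M-V/def2-TZVP//B3LYP-D3(BJ)/def2-SVP in the gas phase. The two ends of the step are separated by a -2.8 kcal/mol reaction energy between the reactant and the product, each at its lowest located minimum, in electronic energy at ωB97M-V/def2-TZVP//B3LYP-D3(BJ)/def2-SVP in the gas phase. In electronic energy in the gas phase, the change from B3LYP-D3(BJ)/def2-SVP to ωB97M-V/def2-TZVP//B3LYP-D3(BJ)/def2-SVP moves the barrier, counted from the reactant at its lowest located minimum, by 0.4 kcal/mol: the two values count as about the same.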